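In `C[N:4]1[C:3](=[O:9])[C:7](=[O:5])[CH:10]=[C:2]1Br>>C/[N:4]=[C:2](\Br)[CH:10]=[C:7]=[O:5].[C-:3]#[O+:9]`, N4-C3 and C3-C7 have to break, and no bond has to be made between atoms that were apart. The step drawn here, read from left to right, is a loss of carbon monoxide from a pyrrole-2,3-dione to an imidoylketene. The reactant `C[N:4]1[C:3](=[O:9])[C:7](=[O:5])[CH:10]=[C:2]1Br` is a five-membered ring of N4, C3, C7, C10 and C2. N4 carries a methyl group and is bonded to C3 and C2; C3 and C7 are adjacent carbonyl carbons, with O9 on C3 and O5 on C7; C10 bears one hydrogen and C2 bears the bromine. Both breaking bonds end at C3, which leaves with O9 as `[C-:3]#[O+:9]`, with a formal negative charge on C3, a formal positive charge on O9, and C3-O9 drawn as a triple bond. In the open chain `C/[N:4]=[C:2](\Br)[CH:10]=[C:7]=[O:5]`, N4-C2 rises to a double bond, C10-C2 drops to a single bond, and C7-C10 rises to a double bond, which gives C7 double bonds to both C10 and O5. Barriers are heights above the reactant at its lowest located minimum; the geometries are those optimised in the gas phase, and a solvent model enters by single-point energies on them; barriers are told in electronic energy, at B3LYP-D3(BJ)/def2-SVP. From the gas phase to a conductor-like polarizable continuum model of toluene this step's barrier goes from 37.5 kcal/mol to 40.0 kcal/mol; that makes a shift of +2.5 kcal/mol. Taking the 245 counted steps of the class together, this change of medium moves the barrier by +2.8 kcal/mol in the median; +2.1 kcal/mol to +3.2 kcal/mol covers eight of ten steps; this step is one of the counted; it lies within that span. With a further step of the class in view, the barrier in the gas phase plus 2.8 kcal/mol serves as the estimate of the one in the conductor-like model of toluene, the margin being 0.7 kcal/mol, the farthest that the span runs from its median; what the margin covers is the shift's spread among the counted steps, not a model's error. With this step's own numbers the rule reads 37.5 kcal/mol plus 2.8 kcal/mol, or 40.3 kcal/mol; computed in the conductor-like model of toluene, the barrier is 40.0 kcal/mol; the gap, 0.3 kcal/mol, lies inside the margin; had nothing been added, 2.5 kcal/mol would lie between the two.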